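Which bonds must be made and which broken in `[BH3-:3][NH3+:4].Fc1ccc([C:6](C2CC2)=[O:5])cc1>>[BH2:3][NH2:4].Fc1ccc([C@H:6](C2CC2)[OH:5])cc1`?

The step drawn here, read from left to right, is a transfer of two hydrogens from an amine borane to a carbonyl group.

H4-O5 and H3-C6 are the two new bonds on the product side; H4-N4 and B3-H3 are the two that are gone. On the left stands the amine borane, in which B3 holds three hydrogens, H3 among them, and N4 holds three, H4 among them. B3 bears a formal negative charge and N4 a formal positive charge, and these two atoms are joined to each other. Beside it stands a ketone: C6 is the carbonyl carbon, double-bonded to O5, and it carries a cyclopropyl group and a para-fluorophenyl group. H3 passes from B3 to C6, and H4 passes from N4 to O5. C6-O5 drops to a single bond. On the right, the ketone has become an alcohol: O5 is a hydroxyl oxygen bearing the former H4, and C6 bears the former H3 and is a stereocentre, drawn with one configuration. The amine borane has become an uncharged molecule in which B3 and N4 each hold two hydrogens.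

The comparison is of electronic energies in the gas phase; the geometries come from B3LYP-D3(BJ)/def2-SVP and stay the same at both levels; a reaction energy is the difference between the separate, relaxed molecules of the two sides. From M06-2X/def2-TZVP to ωB97M-V/def2-TZVP this step's reaction energy goes from -17.7 kcal/mol to -15.8 kcal/mol; that is a shift of +1.9 kcal/mol. Over 296 counted steps of this class, the median shift is +2.3 kcal/mol, with eight of ten between +2.0 kcal/mol and +2.7 kcal/mol; among those counted, this step lies under that span. On a further step of the class, the estimate of the reaction energy at ωB97M-V/def2-TZVP is the value at M06-2X/def2-TZVP plus 2.3 kcal/mol, usually to within 0.4 kcal/mol (how far that span reaches from its median); the margin tells how well the one level can stand in for the other in this class, not how accurate either is. Worked on this step, -17.7 kcal/mol plus 2.3 kcal/mol makes -15.4 kcal/mol, against -15.8 kcal/mol at ωB97M-V/def2-TZVP, 0.4 kcal/mol away, inside the margin; a step beyond the span's end nearer the median can still lie inside the margin, which is the span's longer side.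

How often such an estimate holds was counted on some computed cases of the class; for further cases it may hold less often.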